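`Br[C:6]([CH:3]=[CH2:9])=[CH2:1].CO/[CH:5]=[CH:8]/C=O`

Six atoms make up the ring in which the bonds change: C1, C6, C3 and C9 of the diene, and C5 and C8 of the alkene. The diene is `C=CC(=C)Br`, a four-carbon chain with labels `Br[C:6]([CH:3]=[CH2:9])=[CH2:1]`. C1 and C9 are its two methylene ends. C6 and C3 are its inner carbons: C6 carries the bromine, and C3 carries one hydrogen. The alkene is `CO/C=C/C=O`, with labels `CO/[CH:5]=[CH:8]/C=O`, and its two groups are drawn trans across the double bond. C5 carries the methoxy group, attached through oxygen. C8 carries the aldehyde group. Each of these two carbons also keeps one hydrogen.

The whole change is `Br[C:6]([CH:3]=[CH2:9])=[CH2:1].CO/[CH:5]=[CH:8]/C=O>>CO[C@@H:5]1[CH2:9][CH:3]=[C:6](Br)[CH2:1][C@H:8]1C=O`. C9-C5 forms, tying a methylene end of the diene to the carbon with the methoxy group. C1-C8 forms, tying the methylene end beside the bromine-bearing carbon to the carbon with the aldehyde group. C9-C3 drops to a single bond, C6-C1 drops to a single bond, and C5-C8 drops to a single bond. C3-C6 rises to a double bond in the same step. No atom leaves, and the bromine, methoxy and aldehyde groups all stay attached where they were. The transition state has the shape the calculation calls endo, with the diene s-cis.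

The product is `CO[C@@H:5]1[CH2:9][CH:3]=[C:6](Br)[CH2:1][C@H:8]1C=O`, a six-membered carbon ring with one double bond. Going round, the ring runs C5, C9, C3, C6, C1, C8 and back to C5. The bromine stays on C6, a carbon of the ring's double bond, and C3 is the other carbon of that double bond, still with its hydrogen. C9 and C1 are now ring methylene groups. The methoxy group stays on C5 and the aldehyde group on C8, and these two neighbouring carbons are the product's two stereocentres. One ring carbon, C1, stands between C8 and C6. Two ring carbons, C9 and C3, stand between C5 and C6.

49 reactions that we have computed ourselves make up a card of this reaction's class: each, as drawn, a Diels-Alder reaction, each with a path that joins its two ends; all of them are computed here along the path that puts the dienophile's carbonyl, cyano or nitro group endo (under the diene, towards its two inner carbons) and places the carbon that bears it 1,3 to the diene's substituted carbon on the new ring, and pair a 2-substituted open-chain diene with an (E)-1,2-disubstituted alkene. Energies are electronic energies at ωB97M-V/def2-TZVP//B3LYP-D3(BJ)/def2-SVP in the gas phase; a barrier counts from the separated molecules. On the card the middle eight tenths of the barriers run from 15.5 kcal/mol to 25.4 kcal/mol, around a median of 19.3 kcal/mol. How far such an estimate carries, the members show: left out in turn and given the median of the others, they are missed by 3.1 kcal/mol on the mean; for 37% of them the estimate lies within two kcal/mol. For this reaction the estimate, the median of the other members, is 19.3 kcal/mol. Computed for this reaction itself, the barrier is 23.3 kcal/mol. Against the card's middle eight tenths this barrier lies inside the span. At 4.0 kcal/mol too low, the estimate's miss is larger than the card's mean error of 3.1 kcal/mol. At the saddle point, C9-C5: between 2.07 Å and 2.22 Å in eight of ten of the card's reactions, 2.15 Å by the card's estimate, 2.14 Å in the calculation; C1-C8: between 2.24 Å and 2.47 Å in eight of ten of the card's reactions, 2.33 Å by the card's estimate, 2.32 Å in the calculation. By how far its bonds have changed, this is an early transition state.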